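What can be said about the barrier of a hydrogen shift before anything is computed for the molecule that undergoes it? One route is to place the reaction among others that change the same bonds and to read off what those reactions gave. This discussion follows that route for one case and then sets the calculation beside it.

The case is `Nc1no[cH:4]c1[NH2:6]>>Nc1no[c-:4]c1[NH3+:6]`. The reactant `[NH2:6]c1[cH:4]onc1N` is a ring of five atoms that holds an oxygen and a nitrogen next to one another and carries two amino groups on neighbouring carbons. C4 is the ring carbon bonded to the oxygen, and it bears H4. N6 is the nitrogen of the amino group on the carbon next to C4. In the product `Nc1no[c-:4]c1[NH3+:6]` the former H4 stands on N6, which is now drawn with a positive formal charge, and C4 is drawn with a negative one. Two bonds change: C4-H4 breaks, and N6-H4 forms. The reacting atoms form a ring of four atoms at the transition state.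

To which set of reactions does this one belong, and how was that set counted? The members of the class share this much: N6-H4 forms, and C4-H4 breaks, from one reactant molecule, in the data set of Grambow, Pattanaik and Green, computed anew at B3LYP-D3(BJ)/def2-SVP. Nothing else is shared by rule. The numbers of the class are counted over 52 of the reactions of this class from the data set of Grambow, Pattanaik and Green that we have computed anew, drawn by lot, each with a path of our own that joins its two ends.

The geometry of the saddle point comes before the energies. How stretched is the breaking bond among these transition states? The collected geometries show a median C4-H4 length of 1.39 Å at the transition states of the class and a 10th-percentile C4-H4 length of 1.35 Å. For the forming bond they show a 90th-percentile N6-H4 length of 1.27 Å. From such numbers a length can be put forward for the present case. For the breaking bond, the class card's estimate of 1.39 Å for C4-H4 at the transition state, made without this reaction, came out 0.17 Å too short. For the forming bond, the class card's estimate of 1.18 Å for N6-H4 at the transition state, made without this reaction, came out 0.11 Å too short. The optimised saddle point of this reaction itself has 1.29 Å for N6-H4 and 1.56 Å for C4-H4 at the transition state. How do the two bond changes stand relative to one another there? For this question, the bond orders are of Wiberg's kind, in the IAO basis, at B3LYP-D3(BJ)/def2-SVP. By that yardstick, at the transition state, C4-H4 and N6-H4 are about equally far along, and the transition state is central.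

The energies need a convention: unless something else is named, an energy here is an electronic energy at ωB97M-V/def2-TZVP on geometries from B3LYP-D3(BJ)/def2-SVP in the gas phase, and a barrier is counted from the minimum at the reactant end of the path. The anchor for the height of the climb is a median barrier of the class of 69.9 kcal/mol in electronic energy above the minimum at the reactant end of the path. Toward the upper end of the distribution stands a 90th-percentile barrier of the class of 83.9 kcal/mol. The other side of the profile is described by a median reaction energy of the class of 50.1 kcal/mol in electronic energy. What does this yield for the molecule at hand? Here the class card's estimate of 69.8 kcal/mol for the barrier in electronic energy above the minimum at the reactant end of the path at ωB97M-V/def2-TZVP//B3LYP-D3(BJ)/def2-SVP in the gas phase, made without this reaction, came out 7.3 kcal/mol too low. How reliable this way of estimating is across the counted set is told by a mean absolute error of 6.9 kcal/mol for the card's own estimate of the barrier in electronic energy (the median of the other members), each member left out in turn. For the present reaction the computed path has a barrier of 77.1 kcal/mol in electronic energy above the minimum at the reactant end of the path at ωB97M-V/def2-TZVP//B3LYP-D3(BJ)/def2-SVP in the gas phase. Its two ends are separated by a reaction energy of 63.6 kcal/mol in electronic energy between the minima at the two ends of the path at ωB97M-V/def2-TZVP//B3LYP-D3(BJ)/def2-SVP in the gas phase.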